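Notes to self on what "the barrier" means for this cycloaddition. Start with the drawn structures. The dipole is `C=C/[CH:3]=[N+:6](/C)[O-:4]`: C3 carries a vinyl group, N6 carries a methyl group, and O4 bears the formal negative charge next to the positive N6. The partner is `C[C:7]#[CH:1]`: C7 carries a methyl group, and C1 is the terminal carbon with only a hydrogen. The new bonds are C3-C7, which forms, and O4-C1, which forms. The result is `C=C[C@H]1C(C)=CON1C`. At the transition state the reacting atoms form a ring of five atoms.

Now the expectation from the structures alone. The forecaster reasoned that the vinyl group on the dipole carbon stabilises the reactant through conjugation, and that this conjugation would be lost in the product. It reasoned that the methyl group on the triple bond should make that partner somewhat less reactive. The forecaster argued that a triple bond would have to bend away from linearity on the way up. For the reaction energy, the forecaster expected a strongly negative value, since two sigma bonds would replace a pi bond and the dipole.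

For the convention: energies are given in electronic energy at ωB97M-V/def2-TZVP//B3LYP-D3(BJ)/def2-SVP in the gas phase, unless something else is named, and a barrier is counted from the separated molecules. With that fixed, the calculation finds a barrier in electronic energy above the separated molecules at ωB97M-V/def2-TZVP//B3LYP-D3(BJ)/def2-SVP in the gas phase that comes to 16.8 kcal/mol. On the height of the saddle point, the blind forecast of 15.0 kcal/mol for the barrier in electronic energy above the separated molecules at ωB97M-V/def2-TZVP//B3LYP-D3(BJ)/def2-SVP in the gas phase lies 1.8 kcal/mol under the calculated value and counts as a hit. The other side of the profile is a reaction energy in electronic energy between the separate, relaxed molecules of the two sides at ωB97M-V/def2-TZVP//B3LYP-D3(BJ)/def2-SVP in the gas phase that comes to -43.3 kcal/mol. The blind forecast of -38.0 kcal/mol for the reaction energy in electronic energy between the separate, relaxed molecules of the two sides at ωB97M-V/def2-TZVP//B3LYP-D3(BJ)/def2-SVP in the gas phase lies 5.3 kcal/mol over the calculated value.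

Next, the kind of energy, same saddle point throughout. Step one: going from electronic energy to electronic energy with zero-point energy at B3LYP-D3(BJ)/def2-SVP in the gas phase raises the barrier, counted from the separated molecules, by 1.3 kcal/mol. Step two: going from electronic energy to enthalpy at B3LYP-D3(BJ)/def2-SVP in the gas phase moves the barrier, counted from the separated molecules, by 0.5 kcal/mol, which counts as about the same. The free energy of activation is the free energy of the transition state minus that of the chosen starting point, thermal and entropic terms included, at a stated temperature and standard state. For the harmonic version, going from electronic energy to free energy (harmonic, 1 atm) at B3LYP-D3(BJ)/def2-SVP in the gas phase raises the barrier, counted from the separated molecules, by 13.0 kcal/mol. With the low modes treated differently, going from electronic energy to free energy (low modes after Grimme, 1 atm) at B3LYP-D3(BJ)/def2-SVP in the gas phase raises the barrier, counted from the separated molecules, by 13.1 kcal/mol. Changing the standard state as well, going from electronic energy to free energy (low modes after Grimme, 1 M) at B3LYP-D3(BJ)/def2-SVP in the gas phase raises the barrier, counted from the separated molecules, by 11.2 kcal/mol. The number I want to remember from this ladder is a barrier in free energy (low modes after Grimme, 1 M) above the separated molecules at ωB97M-V/def2-TZVP//B3LYP-D3(BJ)/def2-SVP in the gas phase that comes to 28.1 kcal/mol.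

Last, from where the count starts. The two partners form a complex ahead of the saddle point, and that is a second legitimate zero. Counting from it, one gets a barrier in electronic energy above the complex of the two partners at ωB97M-V/def2-TZVP//B3LYP-D3(BJ)/def2-SVP in the gas phase that comes to 21.0 kcal/mol. In the free energy variant the same zero has a barrier in free energy (low modes after Grimme, 1 M) above the complex of the two partners at ωB97M-V/def2-TZVP//B3LYP-D3(BJ)/def2-SVP in the gas phase that comes to 23.7 kcal/mol. At the geometry level, counted from the complex of the two partners the barrier in electronic energy at B3LYP-D3(BJ)/def2-SVP in the gas phase is 5.7 kcal/mol higher than counted from the separated molecules. One caution: in a basis of this size each partner borrows the other's basis functions once the two are close, which lowers the complex and the transition state by a few kcal/mol against the separated molecules (basis-set superposition).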